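I start with what the forecaster could see: the two structures, the bonds that change, the level and the medium. It could see no number from the calculation. I put myself in the same seat and take the drawing.

`[CH2:3]=[N+:8]=[N-:9].N#CC[C:5]#[CH:7]>>N#CC[C:5]1=[CH:7][CH2:3][N:8]=[N:9]1`

The step drawn here, read from left to right, is a 1,3-dipolar cycloaddition of a diazo compound to an alkyne.

Partner A is `[CH2:3]=[N+:8]=[N-:9]`, which bears C3, N8 and N9, and partner B is `[CH:7]#[C:5]CC#N`, which bears C5 and C7.

I read the atoms one at a time. C3 is the carbon end of partner A. N8 sits in the middle of that chain, and N9 is its far end. C5 and C7 are the two alkyne carbons of partner B. C5 carries the cyanomethyl group, and C7 carries a hydrogen. Two bonds must form: C3-C7 and N9-C5. C3-N8 drops to a single bond. C7-C5 drops to a double bond. The drawn product has a ring of five atoms. That much is settled by the drawing alone.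

Now the forecaster's reasoning, in its own order. It began with the height of the barrier. The forecaster reasoned that the cyano group would pull electron density through the methylene and lower the acceptor orbital of the alkyne. It thought the methylene would damp that pull. It inferred that the barrier should lie slightly under that of an unsubstituted alkyne.

Next came the lengths. The forecaster expected C3-C7 to be the shorter forming bond. It reasoned that the carbon end of the dipole would be the better donor and the terminal alkyne carbon the better acceptor. It expected N9-C5 to be the longer one.

Last came the look of the saddle point. The forecaster assumed that both distances would stay longer than final single bonds. It expected the alkyne and the dipole to be only gently bent. It reasoned that exothermic ring formation would put the saddle on the reactant side. It concluded that the transition state would be early.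

Now I turn to the calculation. I fix the convention for every energy that comes: unless something else is named, an energy here is an electronic energy at ωB97M-V/def2-TZVP on geometries from B3LYP-D3(BJ)/def2-SVP in the gas phase and a barrier is counted from the separated molecules.

What sort of path is this? The path runs in one stage.

How high is the pass? On the geometries optimised at B3LYP-D3(BJ)/def2-SVP, the saddle point's and those of the minima on both sides, the barrier in electronic energy above the separated molecules in the gas phase comes to 11.0 kcal/mol at B3LYP-D3(BJ)/def2-SVP, 9.2 kcal/mol at B3LYP-D3(BJ)/6-31G(d), 10.1 kcal/mol at PBE0-D3(BJ)/def2-SVP, 11.5 kcal/mol at PBE0-D3(BJ)/def2-TZVP and 14.4 kcal/mol at ωB97M-V/def2-TZVP.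

The blind forecast of 13.5 kcal/mol for the barrier in electronic energy above the separated molecules at ωB97M-V/def2-TZVP//B3LYP-D3(BJ)/def2-SVP in the gas phase came out 0.9 kcal/mol too low, which counts as a hit.

I note the other end of the step as well, where the calculation has a reaction energy of -60.9 kcal/mol at ωB97M-V/def2-TZVP//B3LYP-D3(BJ)/def2-SVP in the gas phase, in electronic energy, between the separate, relaxed molecules of the two sides.

I go to the geometry next, one new bond at a time. The closed ring has C3-C7 at 1.49 Å at the product end of the path. Back at the saddle point I find C3-C7 at 2.24 Å at the transition state.

The forecast of 2.22 Å for C3-C7 came out 0.02 Å too short, which counts as a hit.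

The other new bond, in the closed ring, comes as N9-C5 at 1.43 Å at the product end of the path. At the saddle point the optimised structure has N9-C5 at 2.37 Å at the transition state.

The forecast of 2.50 Å for N9-C5 came out 0.13 Å too long, which counts as a hit.

Lengths alone leave one question open, and I need a definition for it: by bond order is meant the Wiberg bond order in the IAO basis, by charge the IAO charge, at B3LYP-D3(BJ)/def2-SVP.

How far have the bonds come at the saddle point? The calculation assigns C3-C7 with a bond order of 0.31 at the transition state and N9-C5 with a bond order of 0.22. The three old bonds of the framework stand as C3-N8 with a bond order of 1.33, C7-C5 with a bond order of 2.59 and N8-N9 with a bond order of 2.31.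

I put the new bonds on a scale from reactant to product. C3-C7 has made 30% of its change in bond order. N9-C5 has made 20% of its change in bond order. The two forming bonds have made 25% of their change in bond order on average. One more number describes the pair, a synchronicity of 0.81 at the transition state.

The blind forecast that the transition state would be early holds: the saddle point is early.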